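How high is the barrier of this step, and what does its transition state look like?

Take it slowly, and begin where the forecaster began. The forecaster could see the structures, the bonds that change, the level, the medium and what was asked, and it could see no number of the calculation. Let us keep the two apart: first the reasoning from the drawing, then the numbers.

The reaction as drawn is `C/N=[CH:7]/N.C[C:6](C)(C)[CH:1]=O>>C[CH:6](C)C.C/N=[C:7](/N)[CH:1]=O`. Partner A is `C/N=[CH:7]/N`, which bears H7 and C7, and partner B is `C[C:6](C)(C)[CH:1]=O`, which bears C1 and C6. Read the drawing atom by atom. C7 carries H7 and two nitrogens, and one of these nitrogens bears a methyl group. C1 is the formyl carbon, and it is joined to C6, which carries three methyl groups. On the product side, the former H7 stands on C6 and the formyl carbon stands on C7. C7-H7 and C6-C1 break, and C1-C7 and C6-H7 form.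

The forecaster pictured the two neutral molecules trading partners in one motion through a ring of those four atoms. It argued that symmetry would disfavour such a direct exchange. It reasoned that a strong carbon-carbon bond and a carbon-hydrogen bond would have to stretch at once. The forecaster thought the three methyl groups on C6 would make that carbon reluctant to reach H7. It judged that the two nitrogens on C7 would only partly offset the cost of breaking C7-H7. It concluded that all of these costs would push the barrier up. The forecaster reasoned that the two bond changes at C1 would have to run roughly in step. It expected a transition state near the middle of the path. It expected C1-C7 and C6-C1 to be stretched to roughly equal lengths at that point.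

Now for what the calculation gives, beginning with the energy. Unless something else is named, an energy here is an electronic energy at M06-2X/def2-TZVP on geometries from B3LYP-D3(BJ)/def2-SVP in the gas phase, and a barrier is counted from the separated molecules. For the climb to the transition state, the calculation gives a barrier in electronic energy above the separated molecules at M06-2X/def2-TZVP//B3LYP-D3(BJ)/def2-SVP in the gas phase that comes to 83.0 kcal/mol. The blind forecast of 80.0 kcal/mol for the barrier in electronic energy above the separated molecules at M06-2X/def2-TZVP//B3LYP-D3(BJ)/def2-SVP in the gas phase lies 3.0 kcal/mol under the calculated value. Between the two sides of the reaction stands a reaction energy of 3.7 kcal/mol in electronic energy between the separate, relaxed molecules of the two sides at M06-2X/def2-TZVP//B3LYP-D3(BJ)/def2-SVP in the gas phase. Along the way from one side to the other, the path has a single stage.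

Next we look at the four atoms of the ring, starting from C1, the carbon that changes partners. In the product, the calculation has C1-C7 measuring 1.51 Å at the product end of the path. The optimised structure of the saddle point has C1-C7 measuring 1.95 Å at the transition state. The forecast of 2.10 Å for C1-C7 is 0.15 Å longer than the calculated value and counts as a hit. The other bond on C1 begins as C6-C1 measuring 1.53 Å at the reactant end of the path. At the saddle point comes C6-C1 measuring 2.00 Å at the transition state. For this other carbon-carbon bond, the forecast of 2.15 Å for C6-C1 is 0.15 Å longer than the calculated value and counts as a hit.

H7 is the remaining traveller. Its old bond goes from C7-H7 measuring 1.11 Å at the reactant end of the path to C7-H7 measuring 1.50 Å at the transition state. Its new bond stands at C6-H7 measuring 1.56 Å on the way to C6-H7 measuring 1.10 Å at the product end of the path.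

Now the electrons. The frontier orbitals offer the HOMO of partner A at -6.2 eV at B3LYP-D3(BJ)/def2-SVP facing the LUMO of partner B at -0.7 eV at B3LYP-D3(BJ)/def2-SVP. The gap from the HOMO of partner B to the LUMO of partner A at B3LYP-D3(BJ)/def2-SVP, 7.9 eV, is larger than the gap from the HOMO of partner A to the LUMO of partner B at B3LYP-D3(BJ)/def2-SVP, 5.5 eV.

How far has each partner and each bond come at the transition state? The charges are IAO charges and the bond orders are of Wiberg's kind, in the IAO basis, at B3LYP-D3(BJ)/def2-SVP. Partner A has given up 0.24 e of charge at the transition state, and partner B has taken up 0.24 e of charge at the transition state. The two breaking bonds show a bond order of 0.23 for C7-H7 at the transition state and a bond order of 0.43 for C6-C1. The two forming bonds show a bond order of 0.40 for C1-C7 and a bond order of 0.17 for C6-H7. Counted as a share of the whole change, C7-H7 stands at 75% of its change in bond order, and C6-C1 stands at 55% of its change in bond order. For the forming pair, C1-C7 stands at 41% of its change in bond order, and C6-H7 stands at 18% of its change in bond order. Setting the two breaking bonds side by side, C7-H7 is further along than C6-C1 at the transition state. On average the four forming and breaking bonds stand at 48% of their change in bond order at the transition state. The blind forecast that the transition state would be central holds: this is a central transition state.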